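Bonds to make and break, straight from the drawing: `CCOC(=O)[C:9]#[N+:1][O-:2].COC[C:7]#[CH:5]>>CCOC(=O)[c:9]1[n:1][o:2][c:7](COC)[cH:5]1`.

The step drawn here, read from left to right, is a 1,3-dipolar cycloaddition of a nitrile oxide to an alkyne.

The nitrile oxide `CCOC(=O)[C:9]#[N+:1][O-:2]` has C9 triple-bonded to N1 and N1 bonded to O2, with a formal plus charge on N1 and a formal minus charge on O2. The one substituent at C9 is the ethyl ester group, attached through its carbonyl carbon. The alkyne `[CH:5]#[C:7]COC` is terminal: C5 carries a hydrogen, C7 carries the methoxymethyl group, and C5-C7 is the triple bond. Two bonds form, C9-C5 and O2-C7, and no drawn bond breaks. The new carbon-carbon bond goes to the alkyne end with the hydrogen, and the new carbon-oxygen bond goes to the end with the methoxymethyl group. C9-N1 and C5-C7 are triple bonds on the left and ring bonds of `CCOC(=O)[c:9]1[n:1][o:2][c:7](COC)[cH:5]1` on the right. The product is an isoxazole, a five-membered ring with no formal charges.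

The level is B3LYP-D3(BJ)/def2-SVP throughout, and the kind of energy is electronic; each barrier stands above the separated molecules; nothing was optimised in a solvent model: the gas-phase geometries are kept, and the energy in such a model is computed on them as they are. This step has a barrier of 5.8 kcal/mol in the gas phase and one of 7.0 kcal/mol in a conductor-like polarizable continuum model of toluene, a shift of +1.2 kcal/mol with the change of medium. Taking the 285 counted steps of the class together, this change of medium moves the barrier by +1.1 kcal/mol in the median; +0.6 kcal/mol to +1.6 kcal/mol covers eight of ten steps; this step is one of the counted; it lies within that span. Turning to a further step of this class, to get the barrier in the conductor-like model of toluene, add 1.1 kcal/mol to the one in the gas phase; the margin on that is 0.5 kcal/mol, the span's greatest distance from the median; no error of a continuum model is in that margin, only the spread of the shift. On the present step 5.8 kcal/mol plus 1.1 kcal/mol comes out at 6.9 kcal/mol; computed in the conductor-like model of toluene, the barrier is 7.0 kcal/mol, a distance of 0.1 kcal/mol, inside the margin; had nothing been added, 1.2 kcal/mol would lie between the two.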